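`C[C-:1]=[N+:4]=[CH:8][C:6](C)(O)[C:3]#N`

A methyl group stands on C1, and C6 carries a methyl group, a hydroxyl group and a cyano group whose carbon is C3, in the reaction `C[C-:1]=[N+:4]=[CH:8][C:6](C)(O)[C:3]#N>>C/[C:1]([C:3]#N)=[N:4]/[CH:8]=[C:6](/C)O`. The class of this step gathers steps that start from one molecule, drawn from a public data set and recomputed at one level, in each of which, as here, a carbon-carbon bond forms, a carbon-carbon bond breaks, a carbon-carbon single bond becomes a double bond and a carbon-nitrogen double bond becomes a single bond. For the class it counts which bonds change and which of them share an atom, nothing else in the molecule; no member has more than 9 non-hydrogen atoms. The reactant is an open chain with a cumulated centre: C1 bears a formal negative charge and is doubly bonded to N4, which bears a formal positive charge and is doubly bonded to C8. C8 carries one hydrogen and is singly bonded to C6, a saturated carbon with no hydrogen. Along the chain, N4 and C8 separate C1 from C6, and the cyano group on C6 is the group that changes its point of attachment. The C1-C3 bond forms and the C6-C3 bond breaks. In the same step, C6-C8 rises to a double bond and C8-N4 drops to a single bond. At the saddle point the reacting atoms C1, N4, C8, C6 and C3 form a ring of five atoms. The product carries no formal charge: C1 now bears the methyl group, the cyano group and the double bond to N4, and C6, with its methyl and hydroxyl groups, is the enol carbon. The two barriers told here count from the minimum at the reactant end of the path; in this class one molecule passes through the saddle point; all at B3LYP-D3(BJ)/def2-SVP in the gas phase, the geometries and harmonic frequencies too. Vibrations keep half a quantum each even at absolute zero: the zero-point energy; its change on the way to the saddle point goes into the barrier. -0.7 kcal/mol: that is the correction of this step, whose barrier is 25.0 kcal/mol in electronic energy and 24.3 kcal/mol with zero-point energy. Four in five of 35 counted steps of the class show a correction from -2.3 kcal/mol to -0.6 kcal/mol, median -2.0 kcal/mol; this step's correction lies inside that range. A margin of 1.4 kcal/mol around the electronic barrier less 2.0 kcal/mol took in at least four in five of these steps: keep it for a further step. On this step the rule predicts 23.0 kcal/mol, the calculation finds 24.3 kcal/mol, 1.3 kcal/mol away, inside the margin.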